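`Fc1ccccc1[C:8]#[N+:1][S-:5].c1coc([CH:9]=[CH2:3])n1`

Student: What does swapping the group on C8 do to the cycloaddition of a nitrile sulfide with a vinyl oxazole, and where does it show at the transition state?

Tutor: Begin with the drawings. The two dipoles are `Fc1ccccc1[C:8]#[N+:1][S-:5]` and `COC(=O)C[C:8]#[N+:1][S-:5]`, and both meet the same partner, `[CH2:3]=[CH:9]c1ncco1`. The chain of the dipole runs from C8 through N1 to S5. In the partner, C3 is the methylene end of the vinyl group and C9 is the vinyl carbon that carries the oxazole ring. Two bonds form, C8-C3 and S5-C9, while C8-N1 drops from a triple to a double bond and C3-C9 drops to a single bond. The varied group stands directly on C8, an atom that gains a bond. In the 2-fluorophenyl member a ring carbon is joined to C8, and the fluorine sits on the ring position next to it. In the (methoxycarbonyl)methyl member a methylene carbon is joined to C8, and the ester group hangs on that methylene.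

What would one expect from these structures? The forecaster reasoned that the saturated methylene would keep the ester group out of conjugation with the dipole. It expected the aryl ring to conjugate with the linear dipole in the reactant. Bending toward the transition state should then undo part of that conjugation, at a cost in energy. The forecaster thought the ester arm would offer comparable electronic tuning with no such penalty. The forecaster concluded that the (methoxycarbonyl)methyl member would have the lower barrier, and it guessed a size for the gap.

To put numbers on this, the level is ωB97M-V/def2-TZVP//B3LYP-D3(BJ)/def2-SVP in the gas phase and the energies are given in electronic energy, unless something else is named; a barrier is counted from the separated molecules. The blind forecast that the (methoxycarbonyl)methyl member would have the lower barrier holds: the barrier in electronic energy above the separated molecules at ωB97M-V/def2-TZVP//B3LYP-D3(BJ)/def2-SVP in the gas phase for the 2-fluorophenyl member, 7.1 kcal/mol, is higher than that for the (methoxycarbonyl)methyl member, 5.4 kcal/mol. As for the margin, the blind forecast of 1.5 kcal/mol for the gap by which the (methoxycarbonyl)methyl member would lie below the other, both barriers taken in electronic energy above the separated molecules at ωB97M-V/def2-TZVP//B3LYP-D3(BJ)/def2-SVP in the gas phase, came out 0.2 kcal/mol too small, which counts as a hit. Going from the 2-fluorophenyl member to the other, the barrier in electronic energy above the separated molecules at ωB97M-V/def2-TZVP//B3LYP-D3(BJ)/def2-SVP in the gas phase of the (methoxycarbonyl)methyl member lies 1.7 kcal/mol below that of the 2-fluorophenyl member. One more comparison of the two barriers belongs here. The barrier in electronic energy above the separated molecules at B3LYP-D3(BJ)/def2-SVP in the gas phase for the (methoxycarbonyl)methyl member, -1.5 kcal/mol, is lower than that for the 2-fluorophenyl member, 2.4 kcal/mol.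

Now look at the two transition states. By bond order is meant the Wiberg bond order in the IAO basis, by charge the IAO charge, at B3LYP-D3(BJ)/def2-SVP. The transition state is early in both members. The change sits on C8, and the natural place to look is C8-C3, then S5-C9 at the other end of the dipole. The two members are about the same in the mean share of their change in bond order that the two forming bonds have made, the charge on C8, the charge on C3, the charge on C9 and the synchronicity, all at the transition state. And where does the step end, with the ring closed in `Fc1ccccc1C1=NS[C@@H](c2ncco2)C1` and `COC(=O)CC1=NS[C@H](c2ncco2)C1`? The reaction energy in electronic energy between the separate, relaxed molecules of the two sides at ωB97M-V/def2-TZVP//B3LYP-D3(BJ)/def2-SVP in the gas phase for the (methoxycarbonyl)methyl member, -53.6 kcal/mol, is lower than that for the 2-fluorophenyl member, -51.1 kcal/mol.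

One atom remains, the sulfur end of the dipole, which bonds to C9. The charge on S5 at the transition state of the 2-fluorophenyl member, 0.05 e, is more positive than that at the transition state of the (methoxycarbonyl)methyl member, 0.01 e. Does the charge on S5 at the transition state go along with the barrier here?

In this pair the lower barrier in electronic energy above the separated molecules at ωB97M-V/def2-TZVP//B3LYP-D3(BJ)/def2-SVP in the gas phase goes with the less positive charge on S5 at the transition state.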